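Start with the drawn structure of the reactant, `O=[N+]([O-])[CH2:4]/[CH:2]=[CH:9]\[CH:7]=[CH2:1]`. C4 is a saturated carbon that carries the nitro group and the hydrogen H4. Next to it comes a chain of four carbons, C2, C9, C7 and C1, drawn with a double bond between C2 and C9 and another between C7 and C1. C1 is the unsubstituted methylene end of the chain.

In the product, `O=[N+]([O-])/[CH:4]=[CH:2]/[CH:9]=[CH:7]\[CH3:1]`, the former H4 sits on C1, which has become a methyl group. H4-C4 breaks and H4-C1 forms, in the same step. The double bonds move along by one position. C4-C2 rises to a double bond, and so does C9-C7. C2-C9 drops to a single bond, and so does C7-C1. The nitro group stays on C4 throughout, and in the product C4 is one end of the diene.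

So one hydrogen travels from one end of a five-carbon chain to the other. How high is the barrier for that move? And does one saddle point give one number, or several, depending on where the count begins and on how the energy is evaluated?

A convention comes before any energy: barriers are counted from the reactant at its lowest located minimum; unless something else is named they are given in electronic energy, in the gas phase, at ωB97M-V/def2-TZVP//B3LYP-D3(BJ)/def2-SVP.

With that convention the hydrogen shift has a barrier of 35.2 kcal/mol in electronic energy above the reactant at its lowest located minimum at ωB97M-V/def2-TZVP//B3LYP-D3(BJ)/def2-SVP in the gas phase.

From where is that counted? The reactant chain has several minima, and the one reached by following the path back from the saddle point is a starting point of its own. Counted from there, the same saddle point shows a barrier of 33.2 kcal/mol in electronic energy above the minimum at the reactant end of the path at ωB97M-V/def2-TZVP//B3LYP-D3(BJ)/def2-SVP in the gas phase.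

What do other levels make of the same geometries? For the whole set side by side, keeping the structures of the saddle point and of the minima on both sides as B3LYP-D3(BJ)/def2-SVP gave them, the barrier in electronic energy above the reactant at its lowest located minimum in the gas phase is 31.4 kcal/mol at B3LYP-D3(BJ)/def2-SVP, 32.0 kcal/mol at B3LYP-D3(BJ)/6-31G(d), 32.8 kcal/mol at B3LYP-D3(BJ)/def2-TZVP, 35.1 kcal/mol at M06-2X/def2-TZVP and 35.2 kcal/mol at ωB97M-V/def2-TZVP.

Each one can also be set against the level that produced the geometry. For the other small basis set, in electronic energy in the gas phase, the change from B3LYP-D3(BJ)/def2-SVP to B3LYP-D3(BJ)/6-31G(d)//B3LYP-D3(BJ)/def2-SVP moves the barrier, counted from the reactant at its lowest located minimum, by 0.6 kcal/mol, which counts as about the same. With the same functional, in electronic energy in the gas phase, the change from B3LYP-D3(BJ)/def2-SVP to B3LYP-D3(BJ)/def2-TZVP//B3LYP-D3(BJ)/def2-SVP raises the barrier, counted from the reactant at its lowest located minimum, by 1.4 kcal/mol. With another functional, in electronic energy in the gas phase, the change from B3LYP-D3(BJ)/def2-SVP to M06-2X/def2-TZVP//B3LYP-D3(BJ)/def2-SVP raises the barrier, counted from the reactant at its lowest located minimum, by 3.7 kcal/mol.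

What happens when a solvent model is placed around the molecule? For toluene, going from the gas phase to a conductor-like polarizable continuum model of toluene at B3LYP-D3(BJ)/def2-SVP, in electronic energy, moves the barrier, counted from the reactant at its lowest located minimum, by 0.1 kcal/mol, which counts as about the same. With the second toluene model, going from the gas phase to the SMD (solvation model based on density) continuum model of toluene at B3LYP-D3(BJ)/def2-SVP, in electronic energy, moves the barrier, counted from the reactant at its lowest located minimum, by 0.4 kcal/mol, which counts as about the same. For acetonitrile, going from the gas phase to a conductor-like polarizable continuum model of acetonitrile at B3LYP-D3(BJ)/def2-SVP, in electronic energy, moves the barrier, counted from the reactant at its lowest located minimum, by 0.3 kcal/mol, which counts as about the same. Finally, going from the gas phase to the SMD (solvation model based on density) continuum model of acetonitrile at B3LYP-D3(BJ)/def2-SVP, in electronic energy, moves the barrier, counted from the reactant at its lowest located minimum, by 0.4 kcal/mol, which counts as about the same.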